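`C[C:3]1(C)[C:9](=O)[O:2][C@@H:6]1c1ccoc1>>C[C:3](C)=[CH:6]c1ccoc1.O=[C:9]=[O:2]`

`C[C:3]1(C)[C:9](=O)[O:2][C@@H:6]1C=O>>C[C:3](C)=[CH:6]C=O.O=[C:9]=[O:2]`

Each of the two reactions drawn here, read from left to right, is a loss of carbon dioxide from a beta-lactone ([2+2] cycloreversion to an alkene).

Swap one group and you have the other reactant: the 3-furyl member carries a furan ring on C6, and the formyl member carries an aldehyde group on that carbon. Each reactant is a lactone with a four-membered ring. Going round that ring in either member, C3 holds the two methyl groups and is bonded to the carbonyl carbon C9; C9 is bonded to the ring oxygen O2; O2 is bonded to C6; and C6, which also holds one hydrogen, is bonded to C3. C3-C9 and C6-O2 break. C3-C6 rises to a double bond, and O2-C9 rises to a double bond. The changed group sits directly on C6, an atom on one of the breaking bonds. In the 3-furyl member, C6 is joined to a furan carbon one atom removed from the furan oxygen. In the formyl member, C6 is joined to the aldehyde carbon, which holds a hydrogen and a doubly bonded oxygen. Each reaction gives two products. One is carbon dioxide, built from C9, O2 and the carbonyl oxygen on C9. The other is an alkene with the two methyl groups on C3 and the changed group on C6.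

The barriers are given in electronic energy, in the gas phase; each structure is the one optimised at B3LYP-D3(BJ)/def2-SVP, whatever the level of its energy; at 1.0 kcal/mol or less a gap counts as too close to call; either member's barrier starts from the reactant at its lowest located minimum.

At B3LYP-D3(BJ)/def2-SVP, the 3-furyl member has a barrier of 32.6 kcal/mol and the formyl member one of 40.5 kcal/mol; between the two lies a gap of 7.9 kcal/mol, the 3-furyl member being the lower.

The 3-furyl member comes to a barrier of 29.4 kcal/mol at B3LYP-D3(BJ)/def2-TZVP, the formyl member to one of 39.2 kcal/mol; between the two lies a gap of 9.8 kcal/mol, the 3-furyl member being the lower.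

From B3LYP-D3(BJ)/def2-SVP to B3LYP-D3(BJ)/def2-TZVP the 3-furyl member's barrier moves by -3.2 kcal/mol and the formyl member's by -1.3 kcal/mol; taken as the formyl member's barrier less the 3-furyl member's, the gap is +7.9 kcal/mol at B3LYP-D3(BJ)/def2-SVP and +9.8 kcal/mol at B3LYP-D3(BJ)/def2-TZVP, a move of 1.9 kcal/mol.

Among 196 counted pairs that 106 reactions of the class form, 3.4 kcal/mol is the median size of a barrier's move and 0.5 kcal/mol that of a gap's; eight of ten gaps move by 1.0 kcal/mol or less; of the 151 pairs whose gap is called at B3LYP-D3(BJ)/def2-SVP, the order at B3LYP-D3(BJ)/def2-TZVP is the same in 140, the reverse in none and too close to call in 11; this pair is among those counted.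

Turning to a further pair of the class, the gap at B3LYP-D3(BJ)/def2-TZVP is estimated as the gap at B3LYP-D3(BJ)/def2-SVP, plus or minus 1.0 kcal/mol in eight cases of ten; a single barrier is another matter: its median move, 3.4 kcal/mol, is at least twice the gap's, 0.5 kcal/mol; none of these numbers says how accurate either level is.

This pair's own move of the gap, 1.9 kcal/mol, lies beyond the 1.0 kcal/mol that covers eight cases of ten; and the order stands: the lower barrier is the 3-furyl member's at B3LYP-D3(BJ)/def2-SVP and at B3LYP-D3(BJ)/def2-TZVP.

How often such an estimate holds was counted on some computed cases of the class; for further cases it may hold less often.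

On the same geometries the more reliable ωB97M-V/def2-TZVP gives barriers of 39.4 kcal/mol for the 3-furyl member and 47.2 kcal/mol for the formyl member.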